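`C/[CH:8]=[CH:7]/[CH:5]=[CH2:3].O=C1C=C(F)C(=O)[CH:1]=[CH:9]1`

Let us start with the bonds. C3-C9 forms and C8-C1 forms; those are the two new bonds between the diene `C/[CH:8]=[CH:7]/[CH:5]=[CH2:3]` and the fluorinated ring `O=C1C=C(F)C(=O)[CH:1]=[CH:9]1`. In the drawn structures C3-C5 drops to a single bond, C7-C8 drops to a single bond, C9-C1 drops to a single bond, and C5-C7 rises to a double bond. C8 carries the methyl group, C3 is the methylene end, and C1 and C9 are the two ring carbons on the side away from fluorine. The product is `C[C@@H]1C=CC[C@H]2C(=O)C=C(F)C(=O)[C@@H]12`, with a new six-membered ring joined to the old one.

At the saddle point the reacting atoms form a ring of six atoms, and the approach is exo. We located that saddle point, and the minima on both sides, at B3LYP-D3(BJ)/def2-SVP in the gas phase; every other level we discuss is a single point on those geometries.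

How high is the climb, and what does the step give back? A word on conventions before we write anything down: energies are given in electronic energy at B3LYP-D3(BJ)/def2-SVP in the gas phase, unless something else is named, and a barrier is counted from the separated molecules. The geometry's own level yields a 6.3 kcal/mol barrier in electronic energy above the separated molecules at B3LYP-D3(BJ)/def2-SVP in the gas phase. Beside it we write a -41.8 kcal/mol reaction energy in electronic energy between the separate, relaxed molecules of the two sides at B3LYP-D3(BJ)/def2-SVP in the gas phase.

Now, what happens to that number when the level is exchanged? We keep the name of the first level and swap only the basis set, which leaves us with a 5.9 kcal/mol barrier in electronic energy above the separated molecules at B3LYP-D3(BJ)/6-31G(d)//B3LYP-D3(BJ)/def2-SVP in the gas phase. As for the shift, set against B3LYP-D3(BJ)/def2-SVP, B3LYP-D3(BJ)/6-31G(d)//B3LYP-D3(BJ)/def2-SVP moves the barrier, counted from the separated molecules, by 0.4 kcal/mol, which counts as about the same, both in electronic energy in the gas phase.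

Next on the board is the level beginning with the letter P, where we find a 7.1 kcal/mol barrier in electronic energy above the separated molecules at PBE0-D3(BJ)/def2-TZVP//B3LYP-D3(BJ)/def2-SVP in the gas phase. Here set against B3LYP-D3(BJ)/def2-SVP, PBE0-D3(BJ)/def2-TZVP//B3LYP-D3(BJ)/def2-SVP moves the barrier, counted from the separated molecules, by 0.8 kcal/mol, which counts as about the same, both in electronic energy in the gas phase.

Then the Minnesota entry, for which the single points return a 10.6 kcal/mol barrier in electronic energy above the separated molecules at M06-2X/6-311+G(d,p)//B3LYP-D3(BJ)/def2-SVP in the gas phase. In this case set against B3LYP-D3(BJ)/def2-SVP, M06-2X/6-311+G(d,p)//B3LYP-D3(BJ)/def2-SVP raises the barrier, counted from the separated molecules, by 4.3 kcal/mol, both in electronic energy in the gas phase.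

Two range-separated names remain. For one of them, set against B3LYP-D3(BJ)/def2-SVP, ωB97X-D/def2-SVP//B3LYP-D3(BJ)/def2-SVP raises the barrier, counted from the separated molecules, by 4.1 kcal/mol, both in electronic energy in the gas phase. For the other, set against B3LYP-D3(BJ)/def2-SVP, ωB97M-V/def2-TZVP//B3LYP-D3(BJ)/def2-SVP raises the barrier, counted from the separated molecules, by 7.7 kcal/mol, both in electronic energy in the gas phase.

What about the reaction energy across the same list? We write just the two ends of our board: one entry is a -50.9 kcal/mol reaction energy in electronic energy between the separate, relaxed molecules of the two sides at ωB97X-D/def2-SVP//B3LYP-D3(BJ)/def2-SVP in the gas phase, and the other is a -40.8 kcal/mol reaction energy in electronic energy between the separate, relaxed molecules of the two sides at B3LYP-D3(BJ)/6-31G(d)//B3LYP-D3(BJ)/def2-SVP in the gas phase. Outside that comparison, ωB97M-V/def2-TZVP, which benchmarks usually find more accurate, gives this step a barrier of 14.0 kcal/mol and a reaction energy of -44.0 kcal/mol on the same geometries.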